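`COc1ccc([C:1](=[O:7])[CH:10]=[C:4]=[O:2])cc1.FC(F)(F)[CH:5]=[O:9]`

On the board we have a methoxyphenyl ring on C1, next to the carbonyl oxygen O7, and a trifluoromethyl group on C5, next to O9: `COc1ccc([C:1](=[O:7])[CH:10]=[C:4]=[O:2])cc1.FC(F)(F)[CH:5]=[O:9]>>COc1ccc([C:1]2=[CH:10][C:4](=[O:2])[O:9][C@@H:5](C(F)(F)F)[O:7]2)cc1`. The step drawn here, read from left to right, is a [4+2] cycloaddition of an alpha-oxoketene with a carbonyl compound to a 1,3-dioxin-4-one. In the left partner, C10 links C1 to the ketene carbon C4, which carries O2. Two bonds form, O7-C5 and C4-O9. The ring drawn in the product has six atoms.

Let us hear first what a forecaster made of these structures. The forecaster reasoned that C4 would be the most electrophilic site of the left partner. The forecaster thought that O9 could still act as a donor toward C4 despite the trifluoromethyl group. The forecaster judged that O7 would be a weak nucleophile even with the methoxyphenyl group feeding C1. C5 was expected to bond strongly only once charge had built up at O9 and C4. So C4-O9 was expected to change before O7-C5. The forecaster pictured a path in two stages through a single saddle point. The forecaster reasoned that a highly reactive ketene and an aldehyde activated by the trifluoromethyl group would give an early transition state. It reasoned that the same features, along with a ring closure that would release energy, would set the height of the barrier from the complex.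

Now we walk the path from the reactant end. Unless something else is named, an energy here is an electronic energy at B3LYP-D3(BJ)/def2-SVP in the gas phase, and a barrier is counted from the complex of the two partners. By bond order is meant the Wiberg bond order in the IAO basis. Where does the transition state lie? The transition state comes at 36% of the stretch of the path in which the bonds change. We look at O7-C5 and C4-O9 at that point: 36% into the stretch of the path in which the bonds change, the electronic energy at B3LYP-D3(BJ)/def2-SVP in the gas phase stands at 6.2 kcal/mol above the complex of the two partners; O7-C5 is 2.04 Å long (bond order 0.24), C4-O9 is 2.19 Å long (0.15). The climb comes out as a 6.2 kcal/mol barrier in electronic energy above the complex of the two partners at B3LYP-D3(BJ)/def2-SVP in the gas phase. Beside it stands a 9.2 kcal/mol barrier in electronic energy above the complex of the two partners at ωB97M-V/def2-TZVP//B3LYP-D3(BJ)/def2-SVP in the gas phase.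

On the height of the saddle point, the blind forecast of 10.0 kcal/mol for the barrier in electronic energy above the complex of the two partners at B3LYP-D3(BJ)/def2-SVP in the gas phase lies 3.8 kcal/mol over the calculated value. The blind forecast that the transition state would be early holds: judged by how far the bond changes have come, the transition state is early. As for the shape of the path, the forecast that the path would run in two stages holds: the path runs in two stages through a single transition state, with no minimum between them.

Do O7-C5 and C4-O9 change together or one after the other? O7-C5 is half changed at 59% of the stretch of the path in which the bonds change, and C4-O9 is half changed at 65% of that stretch. The sequence of the two bonds comes next: the blind forecast that C4-O9 would change before O7-C5 along the path has the numbers leaning against it: they put O7-C5 ahead, though not by enough on every measure for a firm call.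

Then we look at O7-C5 and C4-O9 once more: 100% into the stretch of the path in which the bonds change, the electronic energy at B3LYP-D3(BJ)/def2-SVP in the gas phase stands at 20.0 kcal/mol below the complex of the two partners; O7-C5 is 1.44 Å long (bond order 0.90), C4-O9 is 1.43 Å long (0.89). The point at 100% of that stretch is not the path's end: its energy stands 6.6 kcal/mol above the minimum at the product end of the path. The calculation gives a -26.6 kcal/mol reaction energy in electronic energy between the minima at the two ends of the path at B3LYP-D3(BJ)/def2-SVP in the gas phase.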